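In `[H]/N=C\[C:4]1=[CH:5][CH:7](O)[CH2:6]1` the reacting atoms C4, C5, C7 and C6 make up a cyclobutene ring. C4 carries the imine side chain, whose carbon is bonded directly to the ring. C4 and C5 share the ring's double bond. C7, the saturated neighbour of C5, bears the hydroxyl group, and C6 is an unsubstituted methylene group that links C7 back to C4. The product `[H]/N=C\[C:4](/[CH:5]=[CH:7]\O)=[CH2:6]` is an open chain, so the ring has to open. C7-C6 breaks. C7-C5 rises to a double bond, C4-C5 drops to a single bond, and C6-C4 rises to a double bond. The hydroxyl group then stands on the end of a new enol unit, C6 is a terminal methylene end, and the imine group remains on C4, now at the branching point of a diene. At the saddle point the reacting atoms form a ring of four atoms.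

The saddle point and the minima on both sides of it were optimised at B3LYP-D3(BJ)/def2-SVP; each further level enters as a single point on those geometries. How high is the barrier to opening the ring, and by how much does the number move when the level is changed? On the convention for the energies: what follows is electronic energy at B3LYP-D3(BJ)/def2-SVP in the gas phase wherever nothing else is named, with each barrier counted from the minimum at the reactant end of the path. The ring opening has a 37.5 kcal/mol barrier in electronic energy above the minimum at the reactant end of the path at B3LYP-D3(BJ)/def2-SVP in the gas phase. Across the step the computed result is a -16.2 kcal/mol reaction energy in electronic energy between the minima at the two ends of the path at B3LYP-D3(BJ)/def2-SVP in the gas phase.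

What does the dispersion term contribute? With that term left out, the calculation finds a 38.4 kcal/mol barrier in electronic energy above the minimum at the reactant end of the path at B3LYP/def2-SVP//B3LYP-D3(BJ)/def2-SVP in the gas phase. As a shift, at B3LYP-D3(BJ)/def2-SVP, in electronic energy, the D3(BJ) dispersion term moves the barrier, counted from the minimum at the reactant end of the path, by 0.9 kcal/mol, which counts as about the same. The matching value across the step is a -15.3 kcal/mol reaction energy in electronic energy between the minima at the two ends of the path at B3LYP/def2-SVP//B3LYP-D3(BJ)/def2-SVP in the gas phase.

Next come the two levels with the triple-zeta basis set. The first of them yields a 41.2 kcal/mol barrier in electronic energy above the minimum at the reactant end of the path at M06-2X/def2-TZVP//B3LYP-D3(BJ)/def2-SVP in the gas phase. Against the geometry's own level, in electronic energy in the gas phase, the change from B3LYP-D3(BJ)/def2-SVP to M06-2X/def2-TZVP//B3LYP-D3(BJ)/def2-SVP raises the barrier, counted from the minimum at the reactant end of the path, by 3.7 kcal/mol. Between the two ends of the path this level has a -14.4 kcal/mol reaction energy in electronic energy between the minima at the two ends of the path at M06-2X/def2-TZVP//B3LYP-D3(BJ)/def2-SVP in the gas phase.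

The remaining level assigns the ring opening a 41.6 kcal/mol barrier in electronic energy above the minimum at the reactant end of the path at ωB97M-V/def2-TZVP//B3LYP-D3(BJ)/def2-SVP in the gas phase. For the whole step it returns a -12.7 kcal/mol reaction energy in electronic energy between the minima at the two ends of the path at ωB97M-V/def2-TZVP//B3LYP-D3(BJ)/def2-SVP in the gas phase. Set against the starting value, in electronic energy in the gas phase, the change from B3LYP-D3(BJ)/def2-SVP to ωB97M-V/def2-TZVP//B3LYP-D3(BJ)/def2-SVP raises the barrier, counted from the minimum at the reactant end of the path, by 4.1 kcal/mol.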